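The question is how high the barrier is for the step `COc1cnc(C[S@@+]([O-])c2nc3c[c:6](OC(F)F)[cH:5][cH:4]c3[nH]2)c(C)c1OC.[CH3:3]>>COc1cnc(C[S@@+]([O-])c2nc3c([nH]2)[CH:4][C@H:5]([CH3:3])[C:6](OC(F)F)=C3)c(C)c1OC`, and how long C5-C3 is at the transition state.

The forecaster could see the structures and the bonds that change, and it could see no number from the calculation. The substrate carries a six-membered aromatic ring fused to a five-membered ring with two nitrogens. In the six-membered ring C4 and C5 each bear a hydrogen, and C6 bears the difluoromethoxy group. C5 lies between C4 and C6. The methyl radical brings C3. In the product C5 bears both C3 and its hydrogen, and C4 is the radical carbon. C5-C3 forms, and C5-C4 and C6-C5 each drop to a single bond. As drawn, the step is an attack of a small carbon radical on a carbon of a six-membered aromatic ring.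

The forecaster reasoned that attack at C5 would give a radical spread over C4 and the conjugated positions. It assumed a plain benzene ring as the reference for the electronic barrier. It expected the fused imidazole ring to extend the conjugation and to lower that barrier slightly. The forecaster judged that the difluoromethoxy group should have only a small effect. It argued that two species becoming one would carry a large entropy penalty in the free energy, offset only in part by new soft modes. The forecaster expected an early transition state for so reactive a radical, and it expected the forming bond to remain long with C5 only beginning to pyramidalise.

For the energies, barriers start from the separated molecules, in gas-phase free energy (low modes treated after Grimme, at 298 K and 1 atm). The source of both energies and geometries is OrbMol v2 (a neural network potential).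

The calculation puts the step at an 18.7 kcal/mol barrier. The blind guess of 16.5 kcal/mol for the barrier proved 2.2 kcal/mol too low. The step also has a reaction energy that comes to -6.3 kcal/mol between the separated, relaxed molecules of both sides. The barrier belongs to a single starting conformer.

Now the bond lengths. In the ring, the calculation yields a C5-C4 length of 1.38 Å in the path's first minimum, C5-C4 measuring 1.40 Å in the transition state and C5-C4 measuring 1.50 Å at the end of the path. The neighbouring ring bond has C6-C5 measuring 1.40 Å at the path's start, C6-C5 measuring 1.43 Å at the saddle point and C6-C5 measuring 1.51 Å at the product end. For the new bond, the optimised structures have C5-C3 at 1.54 Å at the path's product end and C5-C3 measuring 2.20 Å at the saddle point. The forecast of 2.29 Å for C5-C3 proved 0.09 Å too long. The potential aims to copy ωB97M-V/def2-TZVPD. One shift fitted to DFT on similar steps raised the energy of the separated reactants by four tenths of a kcal/mol.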